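`CC(=O)c1ccc([N:8]2[CH2:7][CH2:9][C:4]2=O)cc1`

The bonds to account for are C9-C4, C7-N8, C9-C7 and N8-C4, all labelled in `CC(=O)c1ccc([N:8]2[CH2:7][CH2:9][C:4]2=O)cc1>>CC(=O)c1ccc([N:8]=[C:4]=O)cc1.[CH2:7]=[CH2:9]`. As drawn, from left to right, this step is a [2+2] cycloreversion of a beta-lactam to an alkene and an isocyanate. The reactant, `CC(=O)c1ccc([N:8]2[CH2:7][CH2:9][C:4]2=O)cc1`, is a four-membered cyclic amide with a para-acetylphenyl group on its ring nitrogen. In the labelled drawing, N8 is bonded to C7, to C4 and to the benzene ring. C7 and C9 are methylene carbons joined to each other, each carrying two hydrogens and no other substituent. C9 is also bonded to C4, which bears the carbonyl oxygen. Two bonds of the ring break, C9-C4 and C7-N8. No bond appears between atoms that are unconnected in the reactant. C9-C7 rises to a double bond, and N8-C4 rises to a double bond. One product, `CC(=O)c1ccc([N:8]=[C:4]=O)cc1`, is the aryl isocyanate: N8 has two neighbours, the benzene ring and C4, and C4 has two, N8 and the oxygen, with a double bond to each. The other product, `[CH2:7]=[CH2:9]`, is ethene, built from C7 and C9 with their hydrogens. No formal charge is drawn on any of the three molecules. Both levels are run on one set of geometries, from B3LYP-D3(BJ)/def2-SVP; the comparison is of electronic energies in the gas phase; reaction energies are differences between the separate, relaxed molecules of the two sides. At B3LYP-D3(BJ)/def2-SVP this step's reaction energy is 21.7 kcal/mol; at B3LYP-D3(BJ)/def2-TZVP it is 15.2 kcal/mol, a shift of -6.5 kcal/mol. Within the class, over 46 counted steps, the median shift is -6.6 kcal/mol and eight of ten fall between -7.4 kcal/mol and -6.4 kcal/mol; this step is among those counted and lies inside that span. As to a further step of the class, the estimate of the reaction energy at B3LYP-D3(BJ)/def2-TZVP is the value at B3LYP-D3(BJ)/def2-SVP less 6.6 kcal/mol, allowing 0.8 kcal/mol (how far that span reaches from its median); it is the shift's spread that the margin measures: how near either level comes to the true value is another matter. For this step the rule yields 21.7 kcal/mol less 6.6 kcal/mol, that is 15.1 kcal/mol, against 15.2 kcal/mol at B3LYP-D3(BJ)/def2-TZVP, 0.1 kcal/mol away, inside the margin.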